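Let us start with what sits on the reacting atoms, and here is the drawing: `C[N+:4](=[CH2:1])[N-:8]C(=O)C(F)(F)F.CCOC[C:6]#[CH:2]>>CCOC[C:6]1=[CH:2][N:8](C(=O)C(F)(F)F)[N:4](C)[CH2:1]1`. On the left, C1 is a bare methylene end, double-bonded to N4. N4 carries a methyl group and a positive charge, and next to it stands N8, with the negative charge and the trifluoroacetyl group. On the right, C2 is the terminal alkyne carbon with its one hydrogen, and C6 carries the ethoxymethyl chain.

As drawn, from left to right, this step is a 1,3-dipolar cycloaddition of an azomethine imine to an alkyne.

Two new bonds have to form, C1-C6 and N8-C2, while C1-N4 drops to a single bond and C2-C6 drops from a triple to a double bond. The drawn product holds a five-membered ring with one carbon-carbon double bond.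

Before any number, we hear the forecaster out. The forecaster reasoned that the trifluoroacetyl group would pull electron density out of the dipole and make C1 the electrophilic end. It reasoned that the same group would spread the charge on N8 and dampen the nucleophilicity of that end. The alkyne was expected to be an ordinary partner with C2 as its nucleophilic site. The forecaster concluded that the step would lack the speed of a strongly activated dipole and would still be a well-matched pairing. For the reaction energy, the forecaster argued that two pi bonds would be traded for two sigma bonds. That trade should be strongly downhill. The lost conjugation at N8 and the new ring should take some of it back.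

Now we turn to the climb itself. Here the level is ωB97M-V/def2-TZVP//B3LYP-D3(BJ)/def2-SVP in the gas phase, energies are told in electronic energy and a barrier is measured from the separated molecules, save where something else is named. The calculation arrives at a barrier that comes to 12.1 kcal/mol in electronic energy above the separated molecules at ωB97M-V/def2-TZVP//B3LYP-D3(BJ)/def2-SVP in the gas phase. The blind forecast of 17.0 kcal/mol for the barrier in electronic energy above the separated molecules at ωB97M-V/def2-TZVP//B3LYP-D3(BJ)/def2-SVP in the gas phase lies 4.9 kcal/mol over the calculated value.

One saddle point can carry several numbers. One set of structures, the saddle point and the minima on both sides as optimised at B3LYP-D3(BJ)/def2-SVP, gives a barrier in electronic energy above the separated molecules in the gas phase of 5.3 kcal/mol at B3LYP-D3(BJ)/def2-SVP, 4.5 kcal/mol at B3LYP-D3(BJ)/6-31G(d), 8.1 kcal/mol at M06-2X/6-31G(d) and 12.1 kcal/mol at ωB97M-V/def2-TZVP. Two comparisons sit inside that row. Going from B3LYP-D3(BJ)/def2-SVP to B3LYP-D3(BJ)/6-31G(d)//B3LYP-D3(BJ)/def2-SVP, in electronic energy in the gas phase, moves the barrier, counted from the separated molecules, by 0.8 kcal/mol: the two values count as about the same. Going from B3LYP-D3(BJ)/def2-SVP to M06-2X/6-31G(d)//B3LYP-D3(BJ)/def2-SVP, in electronic energy in the gas phase, raises the barrier, counted from the separated molecules, by 2.8 kcal/mol.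

We end on where the step leads. The step carries a reaction energy that comes to -56.2 kcal/mol in electronic energy between the minima at the two ends of the path at ωB97M-V/def2-TZVP//B3LYP-D3(BJ)/def2-SVP in the gas phase. The same minima give a reaction energy that comes to -56.1 kcal/mol in electronic energy between the minima at the two ends of the path at B3LYP-D3(BJ)/def2-SVP in the gas phase. The separated molecules give a reaction energy that comes to -59.2 kcal/mol in electronic energy between the separate, relaxed molecules of the two sides at ωB97M-V/def2-TZVP//B3LYP-D3(BJ)/def2-SVP in the gas phase. The blind forecast of -49.0 kcal/mol for the reaction energy in electronic energy between the separate, relaxed molecules of the two sides at ωB97M-V/def2-TZVP//B3LYP-D3(BJ)/def2-SVP in the gas phase lies 10.2 kcal/mol over the calculated value.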